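`C=C[C:9]#[N+:2][O-:4].C[C:5](C)=[N:7]CC#N`

The bonds to be made and broken between C9, N7, O4 and C5 are read from the reaction as drawn: `C=C[C:9]#[N+:2][O-:4].C[C:5](C)=[N:7]CC#N>>C=C[C:9]1=[N:2][O:4][C:5](C)(C)[N:7]1CC#N`. As drawn, from left to right, this step is a 1,3-dipolar cycloaddition of a nitrile oxide to an imine.

Two bonds form, and no bond drawn in the reactants breaks outright. The new bond C9-N7 joins the carbon of the nitrile oxide to the nitrogen of the imine, and the new bond O4-C5 joins the oxygen of the nitrile oxide to the carbon of the imine. C9-N2 drops to a double bond, and N7-C5 drops to a single bond. The nitrile oxide, `C=C[C:9]#[N+:2][O-:4]`, carries a vinyl group on C9; in it N2 bears a formal positive charge and O4 a formal negative one. The imine, `C[C:5](C)=[N:7]CC#N`, carries two methyl groups on C5 and a cyanomethyl group on N7. The product, `C=C[C:9]1=[N:2][O:4][C:5](C)(C)[N:7]1CC#N`, shows neither formal charge and has a five-membered ring that runs through C9, N2, O4, C5 and N7. In that ring C5 bears four single bonds: to O4, to N7 and to the two methyl groups. N7 has three neighbours: C5, C9 and the methylene carbon of the cyanomethyl group.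

Every barrier is taken from the separated molecules; no structure was relaxed in a solvent model: each such model acts on the gas-phase geometries as they are; the barriers told here are electronic energies, all at B3LYP-D3(BJ)/def2-SVP. This step's barrier stands at 4.2 kcal/mol in the gas phase and at 5.8 kcal/mol in a conductor-like polarizable continuum model of acetonitrile: a change of +1.6 kcal/mol. In the class as counted, 73 steps, eight of ten shifts lie from +0.6 kcal/mol to +3.2 kcal/mol, around a median of +2.2 kcal/mol; this step belongs to those counted and lies within that span. Turning to a further step of this class, to get the barrier in the conductor-like model of acetonitrile, add 2.2 kcal/mol to the one in the gas phase; the margin on that is 1.6 kcal/mol (so far does the span reach from its median); that margin is on the change of medium alone; with 1.6 kcal/mol of margin on 2.2 kcal/mol, eight cases of ten share the sign of the shift, while its size runs from +0.6 kcal/mol to +3.2 kcal/mol. Taking this step as the case, 4.2 kcal/mol plus 2.2 kcal/mol is 6.4 kcal/mol, and the calculation in the conductor-like model of acetonitrile has 5.8 kcal/mol, so that 0.6 kcal/mol lies between the two, inside the margin; had nothing been added, 1.6 kcal/mol would lie between the two.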